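A: Here are the structures: `[cH:4]1[c:10]([O:7][CH2:5][CH:9]=[CH2:8])[cH:6][n:2][cH:12][c:13]1-c1ccc2c(c1)ccc(c2)O>>[C@@H:4]1([C:13](c2cc3ccc(cc3cc2)O)=[CH:12][N:2]=[CH:6][C:10]1=[O:7])[CH2:8][CH:9]=[CH2:5]`. At first sight the forecaster thought the ring would be the part that pays for this step.

B: What class of step is it, as drawn?

A: The reaction is the Claisen rearrangement of an allyl aryl ether.

B: Then read me the drawing, atom by atom.

A: In the reactant, O7 joins ring carbon C10 to the allyl group through C5, and C8 is the terminal alkene carbon. The ring runs C13, C12, N2, C6, C10, C4, and C13 bears the hydroxynaphthyl group. In the product, C8 is bonded to C4, C5 is no longer bonded to O7, and C5 is the terminal alkene carbon. C8-C4 forms and C5-O7 breaks. O7-C10 becomes double, C9-C5 rises to a double bond, and C8-C9 turns into a single bond.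

B: Where did the forecaster place the cost?

A: The forecaster reasoned that the ring would lose its aromatic character and that the new carbonyl at O7-C10 would repay this only in part.

B: What about the ring nitrogen?

A: It argued that the nitrogen would make the ring electron-poor and less able to stabilise a transition state polarised from oxygen toward the ring, but the second part is mistaken, since an electron-poor ring is better able to accept electron density.

B: And the groups on the ring?

A: The forecaster judged that the effects of the naphthyl group on C13 would roughly cancel. The remote hydroxyl group should do almost nothing. The forecaster concluded that nothing here should lower the barrier much.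

B: What should the two changing bonds look like at the saddle point?

A: The forecaster pictured a somewhat dissociative transition state with the breaking bond well stretched and the forming bond long. It reasoned that an endothermic step should place the transition state late enough to leave C5-O7 substantially broken. It reasoned that C8-C4 should be slightly the longer of the two, since a carbon-carbon contact has larger atomic radii.

B: Now the calculation. What stands behind its energies?

A: Energies are gas-phase electronic energy, counted from the minimum on the reactant side, unless noted. Energies and structures rest on a neural network potential, OrbMol v2.

B: How large is the barrier?

A: The computation returns a barrier of 39.0 kcal/mol. The blind forecast of 38.0 kcal/mol for the barrier was 1.0 kcal/mol too low. A single initial conformer lies behind the barrier.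

B: And the two minima, side by side?

A: The step comes with a reaction energy of 12.0 kcal/mol between the minima at either end.

B: What do the bonds of the ring look like at the transition state?

A: Wiberg bond orders stem from GFN2-xTB. On either side of C4 the saddle point has a bond order of 1.21 for C10-C4 in the transition structure and a bond order of 1.21 for C13-C4. Around the nitrogen it has a bond order of 1.61 for C6-N2, a bond order of 1.28 for N2-C12 and a bond order of 1.53 for C12-C13. The remaining ring bond on the oxygen side shows a bond order of 1.15 for C10-C6.

B: And outside the ring?

A: The oxygen has a bond order of 1.43 for O7-C10. The allyl unit has a bond order of 1.49 for C9-C5 and a bond order of 1.44 for C8-C9.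

B: The two bonds that form and break?

A: Their values are a bond order of 0.37 for C8-C4 and a bond order of 0.32 for C5-O7.

B: Give me the lengths, beginning with the breaking bond.

A: The optimised structures show C5-O7 measuring 1.42 Å at the path's reactant end and C5-O7 measuring 2.07 Å in the transition structure. The forecast of 2.20 Å for C5-O7 was 0.13 Å too long.

B: And the forming bond?

A: Computed, it has C8-C4 of length 1.56 Å in the path's last minimum and C8-C4 measuring 2.13 Å at the transition state. The guess of 2.32 Å for C8-C4 ended up 0.19 Å too long. The potential was trained to match ωB97M-V with def2-TZVPD. The energy of the saddle point was lowered by three tenths of a kcal/mol, to match DFT on like steps.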